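`C/[CH:6]=[CH:9]/CCC/[CH:1]=[CH:2]/[C:3](Cl)=[CH2:7]`

As drawn, the open-chain reactant carries a methyl group on C6 and a chlorine on C3, and C7 is a methylene end bonded to C3: `C/[CH:6]=[CH:9]/CCC/[CH:1]=[CH:2]/[C:3](Cl)=[CH2:7]>>C[C@H:6]1[CH2:7][C:3](Cl)=[CH:2][C@H:1]2CCC[C@@H:9]21`. A chain of three methylene groups joins C9 to C1. Carbons C6 and C9 share one double bond, while C1-C2 and C3-C7 are the two double bonds of the other unit. Two bonds form, C7-C6 and C1-C9. Of the drawn bonds, C3-C2 rises to a double bond, while C7-C3, C2-C1 and C6-C9 each drop to a single bond. The drawn product holds a six-membered ring fused to a five-membered ring.

The step drawn here, read from left to right, is an intramolecular Diels-Alder reaction.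

From these structures one would expect both new bonds to form in a single concerted event and the path to run in one stage. The forecaster reasoned that the tether would hold C9 close to C1, so C1-C9 should change before C7-C6. It reasoned that the methyl group on C6 would resist C7-C6, and that C7 should lack any tether to pull it in. The forecaster judged the alkene at C6 and C9 to be unactivated, and it reasoned that the trans ring fusion would add to the barrier. The tether and the ring size should keep that barrier below an intermolecular case. The forecaster expected a strongly exothermic step, so the transition state should be early with both forming bonds still long.

Here the level is B3LYP-D3(BJ)/def2-SVP in the gas phase, energies are told in electronic energy and a barrier is measured from the minimum at the reactant end of the path, save where something else is named. Bond orders are Wiberg bond orders in the IAO basis.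

The atoms to watch along the path are C7, C6, C1 and C9. 3% into the stretch of the path in which the bonds change, the electronic energy at B3LYP-D3(BJ)/def2-SVP in the gas phase stands at 11.9 kcal/mol above the minimum at the reactant end of the path; C7-C6 is 2.74 Å long (bond order 0.06), C1-C9 is 2.59 Å long (0.06).

Where does the transition state lie? 44% of the stretch of the path in which the bonds change lies before the transition state.

How far have C7-C6 and C1-C9 come there? 44% into the stretch of the path in which the bonds change, the electronic energy at B3LYP-D3(BJ)/def2-SVP in the gas phase stands at 21.8 kcal/mol above the minimum at the reactant end of the path; C7-C6 is 2.28 Å long (bond order 0.35), C1-C9 is 2.21 Å long (0.35).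

Do these two bonds change one after the other? The blind forecast that C1-C9 would change before C7-C6 along the path does not hold: along the path C7-C6 and C1-C9 change together. C7-C6 and C1-C9 are about equally far along at the transition state. C7-C6 has made half of its change by 53% of the stretch of the path in which the bonds change, and C1-C9 has made half of its change by 54% of that stretch.

How high is the climb? The calculation gives a barrier that comes to 26.0 kcal/mol above the minimum at the reactant end of the path, in electronic energy at ωB97M-V/def2-TZVP//B3LYP-D3(BJ)/def2-SVP in the gas phase, and the geometry's own level gives a barrier that comes to 21.8 kcal/mol above the minimum at the reactant end of the path, in electronic energy at B3LYP-D3(BJ)/def2-SVP in the gas phase. The blind forecast of 26.0 kcal/mol for the barrier in electronic energy above the minimum at the reactant end of the path at B3LYP-D3(BJ)/def2-SVP in the gas phase was 4.2 kcal/mol too high.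

Turning to the place of the saddle point, the blind forecast that the transition state would be early holds: at the transition state the two forming bonds stand, on average, at 35% of their change in bond order; under 40% counts as early and over 60% as late, so it is early; the per cent of the stretch measures something else, the place on the way. The blind forecast that the path would run in one stage holds: the path runs in one stage.

Attention returns to C7-C6 and C1-C9. 97% into the stretch of the path in which the bonds change, the electronic energy at B3LYP-D3(BJ)/def2-SVP in the gas phase stands at 18.0 kcal/mol below the minimum at the reactant end of the path; C7-C6 is 1.70 Å long (bond order 0.93), C1-C9 is 1.66 Å long (0.91).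

The point at 97% of that stretch is not the path's end: its energy stands 17.8 kcal/mol above the minimum at the product end of the path. The step carries a reaction energy of -35.8 kcal/mol between the minima at the two ends of the path, in electronic energy at B3LYP-D3(BJ)/def2-SVP in the gas phase.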